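In the step `[N-:1]=[N+:7]=[O:6].CCOC(=O)[CH:3]=[C:9](C)C>>CCOC(=O)[C@H:3]1[N:1]=[N:7][O:6][C:9]1(C)C`, what is each molecule, and which bonds are new or gone? The bonds change in a ring of five atoms: N1, N7 and O6 from one molecule, C3 and C9 from the other. As drawn, from left to right, this step is a 1,3-dipolar cycloaddition of nitrous oxide to an alkene. Nitrous oxide, `[N-:1]=[N+:7]=[O:6]`, is a chain of three atoms, N1, N7 and O6, joined by two double bonds; as drawn, N1 carries a formal negative charge and N7 a formal positive one. The alkene, `CCOC(=O)[CH:3]=[C:9](C)C`, is an ethyl ester: C3 bears the ester group and one hydrogen, C9 bears two methyl groups, and the double bond that reacts is C9-C3. The product, `CCOC(=O)[C@H:3]1[N:1]=[N:7][O:6][C:9]1(C)C`, is one molecule with no formal charges, and in it the ring of those five atoms is closed. Two bonds are new on the product side: N1-C3, which joins the nitrogen end of nitrous oxide to the carbon with the ester group, and O6-C9, which joins its oxygen end to the carbon with the two methyl groups. No link between two atoms is lost outright as drawn: O6-N7 drops to a single bond, and C9-C3 drops to a single bond. C3 is a stereocentre in the product, drawn with one configuration. Geometries, harmonic frequencies and energies are all computed at B3LYP-D3(BJ)/def2-SVP in the gas phase; both reaction energies are differences between the separate, relaxed molecules of the two sides, product side less reactant side; in this class two molecules become one. In electronic energy the reaction energy is -3.1 kcal/mol, with zero-point energy -0.1 kcal/mol: this step's correction comes to +3.0 kcal/mol. The correction is a change in zero-point energy, the energy that every vibration keeps even at absolute zero: where two molecules join, part of their translation and rotation turns into new vibrations, which add to the product side's zero-point energy. Whatever the class, over 22,029 computed steps in which two molecules become one, the largest with 28 non-hydrogen atoms, around a median of +4.5 kcal/mol, four in five of the corrections lie from +3.4 kcal/mol to +5.6 kcal/mol; where no class is known, add 4.5 kcal/mol to the electronic reaction energy and keep a margin of 1.1 kcal/mol. That margin comes from the classes counted, most of them cycloadditions, and holds less often outside them. The 152 steps counted for this class have their median correction at +3.0 kcal/mol, and four in five of the corrections lie between +2.5 kcal/mol and +3.4 kcal/mol; the step told here stands inside that range. Knowing the class sharpens the estimate: add 3.0 kcal/mol to the electronic reaction energy of a further step to reach the one with zero-point energy, margin 0.5 kcal/mol, that range's farthest reach from its median; the two margins come from how far the corrections scatter; the error of the level itself is in neither. Here the rule by the count of molecules yields 1.4 kcal/mol and the calculation -0.1 kcal/mol: a gap of 1.5 kcal/mol, outside that rule's margin of 1.1 kcal/mol. The class's rule on this step: -3.1 kcal/mol plus 3.0 kcal/mol gives -0.1 kcal/mol, which is the computed value to the tenth; the nearer estimate is the class's.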